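`O=[C:2]1[CH2:3][CH:6]=[CH:7][C@H:8](C2CCCC2)[O:4]1>>O=[C:2]=[O:4].C1CCC(/[CH:8]=[CH:7]/[CH:6]=[CH2:3])C1`

`COC(=O)c1ccc([C@H:8]2[CH:7]=[CH:6][CH2:3][C:2](=O)[O:4]2)cc1>>COC(=O)c1ccc(/[CH:8]=[CH:7]/[CH:6]=[CH2:3])cc1.O=[C:2]=[O:4]`

The pair shown is made of two reactions of a single class: from left to right as drawn, a retro-hetero-Diels-Alder loss of carbon dioxide from a 3,6-dihydro-2-pyranone to a diene each time.

One swap separates the two structures: the group on C8 is a cyclopentyl ring in the cyclopentyl member and a 4-(methoxycarbonyl)phenyl ring in the 4-(methoxycarbonyl)phenyl member. Left-hand side, for my notes: each member has one molecule there, a six-membered ring with a single oxygen atom in it. The ring atoms in order are C2, C3, C6, C7, C8 and O4. C2 carries the carbonyl oxygen, C3 is a methylene, C6-C7 is the ring double bond, and C8 bears one hydrogen and the varied group.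

Right-hand side: two molecules each time, carbon dioxide and an open-chain diene. Carbon dioxide holds C2, O4 and the carbonyl oxygen. The diene is the chain C3, C6, C7, C8, with C3 as its methylene end.

Bond changes, the same in both members: C3-C2 and C8-O4 break, and the ring is gone. O4-C2, C3-C6 and C7-C8 each rise to a double bond, and C6-C7 drops to a single bond. Every bond on the right joins atoms already joined on the left.

The varied group sits directly on C8, an atom whose bonds change, on both sides: on the ring carbon bonded to O4 at left, on the diene end opposite C3 at right. In the 4-(methoxycarbonyl)phenyl member, the ester group stands further off, para to the benzene carbon bonded to C8.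

The four reaction energies are electronic energies, computed for the gas phase; a reaction energy is, for both members, the difference between the separate, relaxed molecules of the two sides, left-hand side subtracted from right-hand side; a difference of 1.0 kcal/mol or less is too close to call; above that, the lower reaction energy is the more negative or less positive one; at neither level is a structure relaxed again: reactants and products stand as optimised at B3LYP-D3(BJ)/def2-SVP.

At B3LYP/def2-SVP, -3.5 kcal/mol is computed as the reaction energy of the cyclopentyl member, -10.7 kcal/mol as that of the 4-(methoxycarbonyl)phenyl member: the 4-(methoxycarbonyl)phenyl member is lower in reaction energy by 7.2 kcal/mol.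

The reaction energies at B3LYP-D3(BJ)/def2-SVP are 3.7 kcal/mol (the cyclopentyl member) and -4.3 kcal/mol (the 4-(methoxycarbonyl)phenyl member); the difference comes to 8.0 kcal/mol, and the lower value belongs to the 4-(methoxycarbonyl)phenyl member.

The difference, the 4-(methoxycarbonyl)phenyl member's reaction energy less the cyclopentyl member's, is itself a reaction energy: that of a formal exchange, the 4-(methoxycarbonyl)phenyl member's reaction run forwards and the cyclopentyl member's run backwards.

Putting B3LYP-D3(BJ)/def2-SVP in place of B3LYP/def2-SVP shifts the cyclopentyl member's reaction energy by +7.2 kcal/mol and the 4-(methoxycarbonyl)phenyl member's by +6.4 kcal/mol; that takes the difference from -7.2 kcal/mol to -8.0 kcal/mol: a change of 0.8 kcal/mol.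

For this class the count runs over 387 pairs, which draw on 306 reactions: the median sizes are 4.5 kcal/mol for the shift of a reaction energy and 0.4 kcal/mol for the change of a difference; in eight pairs out of ten the change stays at 0.9 kcal/mol or less; a lower member can be named at B3LYP/def2-SVP in 276 pairs: at B3LYP-D3(BJ)/def2-SVP the same member is lower in 258, the other in none, and the call is too close in 18; this pair was itself counted.

Given a further pair from this class, take the difference at B3LYP-D3(BJ)/def2-SVP to be its value at B3LYP/def2-SVP: within 0.9 kcal/mol of that value eight times out of ten; the lower member stays the lower in 258 of 276 pairs that can be ranked; single reaction energies are shifted at least twice as much, 4.5 kcal/mol against 0.4 kcal/mol in the median; the 0.9 kcal/mol reflects how the differences scatter, not how accurate either level is.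

Carried over unchanged, this pair's difference would be off by 0.8 kcal/mol, within the 0.9 kcal/mol allowed; at B3LYP/def2-SVP as at B3LYP-D3(BJ)/def2-SVP, the lower reaction energy belongs to the 4-(methoxycarbonyl)phenyl member.

How often such an estimate holds was counted on some computed cases of the class; for further cases it may hold less often.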